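Which bonds have to be made and broken in `C[C:6]#[CH:2].C[S:1][OH:7]>>C/[CH:6]=[CH:2]/[S@:1](C)=[O:7]`? C6-H7 and C2-S1 form, and O7-H7 breaks.

As drawn, from left to right, this step is a syn addition of a sulfenic acid to an alkyne over five centres, giving the vinyl sulfoxide.

What are the two molecules? The alkyne `[CH:2]#[C:6]C` is propyne: C6 carries the methyl group, and C2 is the terminal carbon with its own hydrogen. The sulfenic acid `C[S:1][OH:7]` has S1 bonded to a methyl group and to O7, and O7 carries H7.

What is new in the product `C/[CH:6]=[CH:2]/[S@:1](C)=[O:7]`? C6 now bears the former H7 beside its methyl group, and C2 bears S1 beside its own hydrogen. C6-C2 is drawn as a double bond, with the methyl group on C6 and S1 trans across it. O7 is drawn doubly bonded to S1, which is a stereocentre.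

Electronic energies in the gas phase, barriers from the separated molecules; both levels on geometries from B3LYP-D3(BJ)/def2-SVP.

From B3LYP-D3(BJ)/def2-SVP to B3LYP-D3(BJ)/def2-TZVP this step's barrier goes from 11.3 kcal/mol to 12.8 kcal/mol: by +1.5 kcal/mol. For that change the class's median is +1.7 kcal/mol over 338 steps computed alike; eight of ten lie between +1.2 kcal/mol and +2.8 kcal/mol; this step lies inside that span. Take what B3LYP-D3(BJ)/def2-SVP gives for the barrier of a next step computed alike, add the class's median, and the result estimates the B3LYP-D3(BJ)/def2-TZVP barrier within an allowance of 1.1 kcal/mol: of the steps counted, eight of ten or more bear that out. With no median added, this step's two barriers, 11.3 kcal/mol and 12.8 kcal/mol, are 1.5 kcal/mol apart; the class's median added gives a sum of 13.0 kcal/mol, 0.2 kcal/mol away: within the allowance. This step is one of the 338 steps counted.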